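Two cyano groups and an ethylphenyl group are the substituents on the three-membered ring of `CCc1ccc(N2CC2(C#N)C#N)cc1`. In the labelled reaction `CCc1ccc([N:4]2[CH2:8][C:9]2(C#N)C#N)cc1>>CCc1ccc([N+:4](=[CH2:8])[C-:9](C#N)C#N)cc1`, the ethylphenyl group stands on N4, both cyano groups stand on C9, and C8 is a methylene end that carries only hydrogens. As drawn, from left to right, this step is a ring opening of an aziridine to an azomethine ylide. Comparing the two sides of the drawing, C9-C8 breaks and N4-C8 rises to a double bond. The product carries a formal positive charge on N4 and a formal negative charge on C9, the carbon with the two cyano groups. Several questions are open from the drawing alone. How long is the breaking bond at the saddle point, and how far has it gone? Where does that point lie between the two ends of the path? Which ring carbon takes up negative charge as the bond opens? How high is the barrier, and where does the step end?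

For the geometry, the optimised structures have C9-C8 measuring 1.52 Å at the reactant end of the path and C9-C8 measuring 2.00 Å at the transition state. Bond orders are Wiberg bond orders in the IAO basis and charges are IAO charges, at B3LYP-D3(BJ)/def2-SVP. At the saddle point the calculation has a bond order of 0.52 for C9-C8 at the transition state and a bond order of 1.23 for N4-C8. C9-C8 has covered 57% of the way to its product bond order, and the saddle point is central. The path runs in one stage. Turning to the carbon with the cyano groups, the charges are C9 with a charge of 0.05 e at the reactant end of the path and C9 with a charge of -0.04 e at the transition state. The methylene end has C8 with a charge of -0.12 e at the reactant end of the path and C8 with a charge of -0.10 e at the transition state. The energies come next. Unless something else is named, an energy here is an electronic energy at ωB97M-V/def2-TZVP on geometries from B3LYP-D3(BJ)/def2-SVP in the gas phase, and a barrier is counted from the reactant at its lowest located minimum. To reach the saddle point, the ring has to pass a 32.1 kcal/mol barrier in electronic energy above the reactant at its lowest located minimum at ωB97M-V/def2-TZVP//B3LYP-D3(BJ)/def2-SVP in the gas phase. The step ends with a reaction energy of 5.8 kcal/mol in electronic energy between the separate, relaxed molecules of the two sides at ωB97M-V/def2-TZVP//B3LYP-D3(BJ)/def2-SVP in the gas phase.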